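`CC/[CH:7]=[N+:1](/C)[O-:4].COC[CH:9]=[CH2:6]`

Look at the ring on the board: five atoms, C7, N1, O4, C9 and C6, running round in that order, and the bonds we care about today lie along it. Here is the step as drawn: `CC/[CH:7]=[N+:1](/C)[O-:4].COC[CH:9]=[CH2:6]>>CC[C@H:7]1[N:1](C)[O:4][C@H:9](COC)[CH2:6]1`. The step drawn here, read from left to right, is a 1,3-dipolar cycloaddition of a nitrone to an alkene.

On the left the ring is still open, and its atoms belong to two molecules. One holds C7, N1 and O4. C7 carries an ethyl group and a hydrogen and is double-bonded to N1. N1 carries a methyl group and the formal positive charge. O4 is bonded to N1 and carries the formal negative charge. The other molecule holds C9 and C6, joined by a double bond; C9 carries the methoxymethyl group, and C6 is a methylene end.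

On the right the ring is closed and the formal charges are gone. Two bonds form: C7-C6 and O4-C9. C7-N1 drops to a single bond, and C6-C9 drops to a single bond. N1 and O4 stay bonded to each other, side by side in the ring, and C6 ends up as the ring's methylene between C7 and C9. The ethyl group stays on C7, the methoxymethyl group on C9 and the methyl group on N1, and the product as drawn has a defined configuration at C7 and at C9. The transition state of this step is endo, with methoxymethyl as the reference group.

Now the conventions for what we put on the board. Unless something else is named, barriers are counted from the complex of the two partners and given in electronic energy, in the gas phase, at B3LYP-D3(BJ)/def2-SVP. The bond orders are of Wiberg's kind, in the IAO basis and the charges are IAO charges.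

We walk the path from the reactant end, with one finger on C7-C6 and another on O4-C9. In the calculation, 3% into the stretch of the path in which the bonds change, the electronic energy at B3LYP-D3(BJ)/def2-SVP in the gas phase stands at 5.5 kcal/mol above the complex of the two partners; C7-C6 is 2.79 Å long (bond order 0.05), O4-C9 is 2.61 Å long (0.06).

Where does the transition state lie? On the computed path, the transition state comes at 51% of the stretch of the path in which the bonds change.

Back to C7-C6 and O4-C9. 51% into the stretch of the path in which the bonds change, the electronic energy at B3LYP-D3(BJ)/def2-SVP in the gas phase stands at 15.0 kcal/mol above the complex of the two partners; C7-C6 is 2.17 Å long (bond order 0.40), O4-C9 is 2.16 Å long (0.32).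

From the point at 51% of that stretch the energy has 39.3 kcal/mol yet to fall to the minimum at the product end of the path. The calculation gives a -24.3 kcal/mol reaction energy between the minima at the two ends of the path, in electronic energy at B3LYP-D3(BJ)/def2-SVP in the gas phase.

How high is the climb from the complex of the two partners? Our step has a barrier that comes to 15.0 kcal/mol above the complex of the two partners, in electronic energy at B3LYP-D3(BJ)/def2-SVP in the gas phase. Right beside it stands a barrier that comes to 18.8 kcal/mol above the complex of the two partners, in electronic energy at ωB97M-V/def2-TZVP//B3LYP-D3(BJ)/def2-SVP in the gas phase.

Is this transition state early or late? Early or late is judged here by the bond orders: on average the two forming bonds have come 37% of their way at the transition state (early under 40%, late over 60%), which makes it early; the place on the way, in per cent of the stretch, is a second measure.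

As for the shape of the profile, the path has a single stage.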